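`C[C@H]1C[O:8][CH2:3][O:4]1`

Bonds to track: C3-H3 breaks, O8-C3 breaks, and O8-H3 forms. All three belong to one step, `C[C@H]1C[O:8][CH2:3][O:4]1>>C[C@@H](C[OH:8])[O+:4]=[CH-:3]`.

Reading the reactant `C[C@H]1C[O:8][CH2:3][O:4]1`: a five-membered ring holds two oxygens, O8 and O4, with the methylene carbon C3 sitting between them. H3 is one of the hydrogens on C3. In the product `C[C@@H](C[OH:8])[O+:4]=[CH-:3]` the ring is open. O8 now carries the former H3 and ends the chain as a hydroxyl group, while C3 stays attached to O4 alone and keeps a single hydrogen. As drawn, C3 has a formal negative charge and O4 a formal positive one, and C3-O4 rises to a double bond. The stereocentre with its methyl group is a spectator.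

At the saddle point the reacting atoms C3, H3 and O8 form a ring of three atoms: H3 moves from C3 to the neighbouring O8 in the same step in which the link between those two atoms goes.

Geometries of the saddle point and of the minima on both sides come from B3LYP-D3(BJ)/def2-SVP; the other levels are single points on those structures.

Questions for myself. How high is the barrier of this step? How does the number move when the level changes?

Convention for these notes: unless something else is named, an energy here is an electronic energy at B3LYP-D3(BJ)/def2-SVP in the gas phase, and a barrier is counted from the minimum at the reactant end of the path.

For the barriers, the calculation gives the following: with the saddle point and the minima on both sides kept as optimised at B3LYP-D3(BJ)/def2-SVP, the barrier in electronic energy above the minimum at the reactant end of the path in the gas phase comes to 77.1 kcal/mol at B3LYP-D3(BJ)/def2-SVP, 77.6 kcal/mol at B3LYP/def2-SVP and 80.2 kcal/mol at ωB97M-V/def2-TZVP.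

Now the reaction energies, same order of levels. The geometry's own level gives a 63.0 kcal/mol reaction energy in electronic energy between the minima at the two ends of the path at B3LYP-D3(BJ)/def2-SVP in the gas phase. Next comes a 63.2 kcal/mol reaction energy in electronic energy between the minima at the two ends of the path at B3LYP/def2-SVP//B3LYP-D3(BJ)/def2-SVP in the gas phase. The third calculation gives a 61.1 kcal/mol reaction energy in electronic energy between the minima at the two ends of the path at ωB97M-V/def2-TZVP//B3LYP-D3(BJ)/def2-SVP in the gas phase.

Now the shifts of the barrier. Set against B3LYP-D3(BJ)/def2-SVP, B3LYP/def2-SVP//B3LYP-D3(BJ)/def2-SVP moves the barrier, counted from the minimum at the reactant end of the path, by 0.5 kcal/mol, which counts as about the same, both in electronic energy in the gas phase. Set against B3LYP-D3(BJ)/def2-SVP, ωB97M-V/def2-TZVP//B3LYP-D3(BJ)/def2-SVP raises the barrier, counted from the minimum at the reactant end of the path, by 3.1 kcal/mol, both in electronic energy in the gas phase.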